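`COC[C:5]1=[CH:7][CH:9]=[CH:8][C@H:6]1[SiH3:1]`

The bonds to make and break: Si1-C5 forms and Si1-C6 breaks, in `COC[C:5]1=[CH:7][CH:9]=[CH:8][C@H:6]1[SiH3:1]>>COC[C@:5]1([SiH3:1])[CH:7]=[CH:9][CH:8]=[CH:6]1`. The step drawn here, read from left to right, is a [1,5]-sigmatropic shift of a silyl group around a cyclopentadiene ring.

Reading the drawing, for later me. The ring has five carbons, in the sequence C5, C7, C9, C8, C6, and C6 is bonded to C5, so C5 and C6 are direct neighbours. On the left, C6 carries the silyl group and one hydrogen, and C5 carries the methoxymethyl side chain and no hydrogen. C7, C9 and C8 each carry one hydrogen on both sides of the arrow. The double bonds of the left side are drawn at C5-C7 and C9-C8. On the right, C5 holds both the silyl group and the methoxymethyl side chain, C6 carries one hydrogen, and the double bonds are drawn at C7-C9 and C6-C8. So the silicon moves by one ring position, from C6 to its neighbour C5. C6 is the one ring carbon with four single bonds on the left, and C5 is the one on the right. The drawing marks C6 as a stereocentre on the left; C5 carries a mark on the right but is not a stereocentre, as its two ring arms differ only in their labels. The silyl group keeps its three hydrogens on both sides. The oxygen of the side chain and its two carbons keep their bonds as drawn.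

Conventions for these notes: energies are given in electronic energy at B3LYP-D3(BJ)/def2-SVP in the gas phase and a barrier is counted from the minimum at the reactant end of the path, unless something else is named. Also, by bond order is meant the Wiberg bond order in the IAO basis.

Now the path, with the eye on Si1, C5 and C6: once 1% of the stretch of the path in which the bonds change lies behind, the electronic energy at B3LYP-D3(BJ)/def2-SVP in the gas phase has come to 3.4 kcal/mol above the minimum at the reactant end of the path; Si1-C5 measures 2.64 Å (bond order 0.06), Si1-C6 measures 1.94 Å (0.78). Where does the transition state lie? The transition state comes at 53% of the stretch of the path in which the bonds change. How do Si1-C5 and Si1-C6 stand at that point? Once 53% of the stretch of the path in which the bonds change lies behind, the electronic energy at B3LYP-D3(BJ)/def2-SVP in the gas phase has come to 12.6 kcal/mol above the minimum at the reactant end of the path; Si1-C5 measures 2.19 Å (bond order 0.38), Si1-C6 measures 2.15 Å (0.45). How much of the change in bond order have these two bonds made there? The two forming and breaking bonds have made 48% of their change in bond order at the transition state, on average: by that measure (under 40% early, over 60% late) it is central; where it lies on the way, in per cent of the stretch, is another measure. And how high is the barrier? The calculation finds a barrier that comes to 12.6 kcal/mol in electronic energy above the minimum at the reactant end of the path at B3LYP-D3(BJ)/def2-SVP in the gas phase. Beside it stands a barrier that comes to 11.8 kcal/mol in electronic energy above the minimum at the reactant end of the path at ωB97M-V/def2-TZVP//B3LYP-D3(BJ)/def2-SVP in the gas phase.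

Then the same atoms, Si1, C5 and C6, on the other side of the transition state: once 76% of the stretch of the path in which the bonds change lies behind, the electronic energy at B3LYP-D3(BJ)/def2-SVP in the gas phase has come to 7.7 kcal/mol above the minimum at the reactant end of the path; Si1-C5 measures 2.01 Å (bond order 0.65), Si1-C6 measures 2.38 Å (0.16). The point at 76% of that stretch is not the path's end: its energy stands 6.0 kcal/mol above the minimum at the product end of the path. The calculation gives a reaction energy of 1.7 kcal/mol in electronic energy between the minima at the two ends of the path at B3LYP-D3(BJ)/def2-SVP in the gas phase.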